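I start from the drawing, `FC(F)(F)[C:4]#[N+:5][O-:2].O=C(C(F)(F)F)[C:7]1=[CH:9]CCC1>>O=C(C(F)(F)F)[C@:7]12CCC[C@H:9]1[O:2][N:5]=[C:4]2C(F)(F)F`, and read off the bonds. Two bonds form: C4-C7 and O2-C9. C7-C9 drops to a single bond. C4-N5 is drawn triple on the left and double on the right. The new ring holds C7, C4, N5, O2 and C9, five atoms. As drawn, from left to right, this step is a 1,3-dipolar cycloaddition of a nitrile oxide to an alkene.

I have my questions, and I commit to no answer yet. How high is the saddle point above the complex? What becomes of that height when I change the kind of energy? What becomes of it under another level, or in another medium? Where does the step end?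

I fix the convention now: unless the sentence names something else, read every energy as electronic energy at ωB97M-V/def2-TZVP on geometries from B3LYP-D3(BJ)/def2-SVP in the gas phase and every barrier as measured from the complex of the two partners. My base value is a barrier of 15.3 kcal/mol above the complex of the two partners, in electronic energy at ωB97M-V/def2-TZVP//B3LYP-D3(BJ)/def2-SVP in the gas phase.

I go through the kinds of energy in turn. With zero-point energy, the calculation has a barrier of 15.4 kcal/mol above the complex of the two partners, in electronic energy with zero-point energy at ωB97M-V/def2-TZVP//B3LYP-D3(BJ)/def2-SVP in the gas phase. The barrier, counted from the complex of the two partners, moves by 0.1 kcal/mol when electronic energy with zero-point energy takes the place of electronic energy at B3LYP-D3(BJ)/def2-SVP in the gas phase: the two values count as about the same. Enthalpy is next, with a barrier of 14.3 kcal/mol above the complex of the two partners, in enthalpy at ωB97M-V/def2-TZVP//B3LYP-D3(BJ)/def2-SVP in the gas phase. For free energy I write down a barrier of 18.3 kcal/mol above the complex of the two partners, in free energy (harmonic, 1 atm) at ωB97M-V/def2-TZVP//B3LYP-D3(BJ)/def2-SVP in the gas phase. The barrier, counted from the complex of the two partners, rises by 3.0 kcal/mol when free energy (harmonic, 1 atm) takes the place of electronic energy at B3LYP-D3(BJ)/def2-SVP in the gas phase.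

Now the low modes. Here I take a barrier of 16.9 kcal/mol above the complex of the two partners, in free energy (low modes after Grimme, 1 atm) at ωB97M-V/def2-TZVP//B3LYP-D3(BJ)/def2-SVP in the gas phase. The barrier, counted from the complex of the two partners, rises by 1.6 kcal/mol when free energy (low modes after Grimme, 1 atm) takes the place of electronic energy at B3LYP-D3(BJ)/def2-SVP in the gas phase.

The standard state comes last. The standard state of a free energy for dissolved species is the reference concentration at which that free energy is quoted. Switching it, I get a barrier of 18.3 kcal/mol above the complex of the two partners, in free energy (harmonic, 1 M) at ωB97M-V/def2-TZVP//B3LYP-D3(BJ)/def2-SVP in the gas phase. With the low-mode treatment, I get a barrier of 16.9 kcal/mol above the complex of the two partners, in free energy (low modes after Grimme, 1 M) at ωB97M-V/def2-TZVP//B3LYP-D3(BJ)/def2-SVP in the gas phase. The barrier, counted from the complex of the two partners, rises by 3.0 kcal/mol when free energy (harmonic, 1 M) takes the place of electronic energy at B3LYP-D3(BJ)/def2-SVP in the gas phase. The barrier, counted from the complex of the two partners, rises by 1.6 kcal/mol when free energy (low modes after Grimme, 1 M) takes the place of electronic energy at B3LYP-D3(BJ)/def2-SVP in the gas phase.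

Now I hold the geometries and change the level. Side by side, the barrier in electronic energy above the complex of the two partners in the gas phase, always with the saddle point and the minima on both sides as optimised at B3LYP-D3(BJ)/def2-SVP, comes to 13.0 kcal/mol at B3LYP-D3(BJ)/def2-SVP, 14.9 kcal/mol at B3LYP/6-31G(d), 18.0 kcal/mol at M06-2X/def2-TZVP, 15.5 kcal/mol at ωB97X-D/def2-SVP and 15.3 kcal/mol at ωB97M-V/def2-TZVP. I take each one against the geometry's own level. From B3LYP-D3(BJ)/def2-SVP to B3LYP/6-31G(d)//B3LYP-D3(BJ)/def2-SVP the barrier, counted from the complex of the two partners, rises by 1.9 kcal/mol; both barriers are in electronic energy in the gas phase. From B3LYP-D3(BJ)/def2-SVP to ωB97X-D/def2-SVP//B3LYP-D3(BJ)/def2-SVP the barrier, counted from the complex of the two partners, rises by 2.5 kcal/mol; both barriers are in electronic energy in the gas phase. From B3LYP-D3(BJ)/def2-SVP to M06-2X/def2-TZVP//B3LYP-D3(BJ)/def2-SVP the barrier, counted from the complex of the two partners, rises by 5.0 kcal/mol; both barriers are in electronic energy in the gas phase.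

The continuum media are my last variation. Going from the gas phase to a conductor-like polarizable continuum model of toluene at B3LYP-D3(BJ)/def2-SVP, in electronic energy, moves the barrier, counted from the complex of the two partners, by 0.2 kcal/mol: the two values count as about the same. Going from the gas phase to a conductor-like polarizable continuum model of acetonitrile at B3LYP-D3(BJ)/def2-SVP, in electronic energy, moves the barrier, counted from the complex of the two partners, by 0.3 kcal/mol: the two values count as about the same. Going from the gas phase to the SMD (solvation model based on density) continuum model of acetonitrile at B3LYP-D3(BJ)/def2-SVP, in electronic energy, raises the barrier, counted from the complex of the two partners, by 1.1 kcal/mol.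

That leaves the end of the path. The step shows a reaction energy that comes to -38.1 kcal/mol between the minima at the two ends of the path, in electronic energy at B3LYP-D3(BJ)/def2-SVP in the gas phase. The path has a reaction energy that comes to -46.9 kcal/mol between the minima at the two ends of the path, in electronic energy at ωB97M-V/def2-TZVP//B3LYP-D3(BJ)/def2-SVP in the gas phase.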